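As drawn, each aldehyde carries a methylene on its carbonyl carbon, and the two aldehydes differ only in the group on that methylene. The 2-furyl member starts from `O=CCc1ccco1` and the dimethylcarbamoyl member from `CN(C)C(=O)CC=O`, and both meet the same diene, `C=CC(=C)C`. The reactions as drawn are `C[C:2]([CH:4]=[CH2:1])=[CH2:9].c1coc(C[CH:5]=[O:8])c1>>C[C:2]1=[CH:4][CH2:1][C@@H:5](Cc2ccco2)[O:8][CH2:9]1` for the 2-furyl member and `C[C:2]([CH:4]=[CH2:1])=[CH2:9].CN(C)C(=O)C[CH:5]=[O:8]>>CN(C)C(=O)C[C@H:5]1[CH2:1][CH:4]=[C:2](C)[CH2:9][O:8]1` for the dimethylcarbamoyl member. In both, C1 of the diene bonds to the aldehyde carbon C5, and C9 bonds to the aldehyde oxygen O8. C1-C5 forms and C9-O8 forms. In the same step C4-C2 rises to a double bond, C1-C4 drops to a single bond, C2-C9 drops to a single bond and C5-O8 drops to a single bond. Each product holds a six-membered ring with one oxygen in it. The varied group stands two bonds from C5, on a carbon that itself gains and loses no bond.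

From the structures the forecaster reasoned that the diene would supply electrons and that the carbonyl would accept them. It argued that anything pulling electron density from C5 and O8 should make the aldehyde a better partner. The forecaster thought that the dimethylcarbamoyl group would pull by induction through the methylene, and that the furyl ring would polarize the aldehyde much less. The forecaster also judged that the amide carbonyl would offer the diene a directional electrostatic contact. The forecaster concluded that the dimethylcarbamoyl member would have the lower barrier by a clear margin.

Here the level is ωB97M-V/def2-TZVP//B3LYP-D3(BJ)/def2-SVP in the gas phase, energies are told in electronic energy and a barrier is measured from the separated molecules, save where something else is named. The blind forecast that the dimethylcarbamoyl member would have the lower barrier does not hold: the barrier in electronic energy above the separated molecules at ωB97M-V/def2-TZVP//B3LYP-D3(BJ)/def2-SVP in the gas phase for the dimethylcarbamoyl member, 26.5 kcal/mol, is higher than that for the 2-furyl member, 24.8 kcal/mol. As to the size of the gap, the blind forecast of 1.5 kcal/mol for the gap by which the dimethylcarbamoyl member would lie below the other, both barriers taken in electronic energy above the separated molecules at ωB97M-V/def2-TZVP//B3LYP-D3(BJ)/def2-SVP in the gas phase, came out 3.2 kcal/mol too large. From one member to the other, the barrier in electronic energy above the separated molecules at ωB97M-V/def2-TZVP//B3LYP-D3(BJ)/def2-SVP in the gas phase of the 2-furyl member lies 1.7 kcal/mol below that of the dimethylcarbamoyl member.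

In each member the reacting atoms form a ring of six atoms at the transition state, endo in shape. The bond to ask about next is C1-C5, at the carbon that carries the methylene, and then C9-O8. The bond orders are of Wiberg's kind, in the IAO basis and the charges are IAO charges, at B3LYP-D3(BJ)/def2-SVP. The two members are about the same in the mean share of their change in bond order that the two forming bonds have made, the charge on C1, the charge on C9, the charge on C5, the charge on O8 and the synchronicity, all at the transition state. Along the path, the transition state is central in both members. Where the step ends, the reaction energy in electronic energy between the separate, relaxed molecules of the two sides at ωB97M-V/def2-TZVP//B3LYP-D3(BJ)/def2-SVP in the gas phase for the dimethylcarbamoyl member, -29.3 kcal/mol, and that for the 2-furyl member, -30.0 kcal/mol, are about the same. Beside the gap above stands a second pair of barriers: the barrier in electronic energy above the separated molecules at B3LYP-D3(BJ)/def2-SVP in the gas phase for the dimethylcarbamoyl member, 20.4 kcal/mol, is higher than that for the 2-furyl member, 19.3 kcal/mol.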